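In `C[CH:5](C(=O)O)/[N:7]=[CH:8]\[CH3:3]>>C[C:5](C(=O)O)=[N+:7]=[CH-:8].[CH4:3]`, C3-H5 forms, C3-C8 breaks, C5-H5 breaks and C5-N7 rises to a double bond. In this step, as in every member of its class, a carbon-hydrogen bond forms, a carbon-carbon bond breaks, a carbon-hydrogen bond breaks and a carbon-nitrogen single bond becomes a double bond; the members are steps that start from one molecule, all from two public data sets and recomputed here. The sorting looks at the changing bonds and at which of them share an atom, at nothing beyond in the molecule; the members hold up to 10 non-hydrogen atoms.

What is the starting molecule? It is an open-chain imine whose nitrogen, N7, is joined to C5 by a single bond and to C8 by a double bond. Besides N7, C5 carries a methyl group, a carboxylic acid group and H5. C8 carries one hydrogen and the methyl carbon C3. As drawn, C3 and C5 stand cis across the double bond between N7 and C8.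

Which atoms exchange partners? In the reactant, H5 sits on C5 and C3 sits on C8. H5 is the atom shared by C3-H5 and C5-H5, and C3 is the atom shared by C3-H5 and C3-C8. C3, with its three hydrogens and the former H5, leaves as methane, `C`.

What is new in the other product? In `[CH-:8]=[N+:7]=[C:5](C)C(=O)O`, C5 bears no hydrogen and is joined to N7 by a double bond. N7 stands between two double bonds and bears a formal positive charge. C8 now bears one hydrogen and a formal negative charge.

In this class one molecule passes through the saddle point; level, geometries and harmonic frequencies: B3LYP-D3(BJ)/def2-SVP; an ideal gas, 298.15 K, 1 atm; barriers count from the minimum at the reactant end of the path. A Gibbs free energy of activation adds to the electronic barrier the changes in zero-point energy, thermal enthalpy and, times minus the temperature, entropy. In electronic energy the barrier is 82.6 kcal/mol, in free energy 77.3 kcal/mol: this step's correction comes to -5.3 kcal/mol. 69 steps counted for the class: a median correction of -6.3 kcal/mol, four in five between -7.3 kcal/mol and -4.1 kcal/mol; this step's correction lies inside that range. On a further step of the class take 6.3 kcal/mol off the electronic barrier and keep a margin of 2.2 kcal/mol: that held in at least four of five counted steps. What the median correction gives here, 76.3 kcal/mol, misses the computed 77.3 kcal/mol by 1.0 kcal/mol: inside the margin.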